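`C/[CH:4]=[CH:9]/[CH:8]=[CH:1]/C#N.FC(F)(F)[CH:6]=[O:5]>>C[C@H:4]1[CH:9]=[CH:8][C@@H:1](C#N)[O:5][C@@H:6]1C(F)(F)F`

`CO/[CH:1]=[CH:8]/[CH:9]=[CH:4]/C.FC(F)(F)[CH:6]=[O:5]>>CO[C@@H:1]1[CH:8]=[CH:9][C@H:4](C)[C@@H:6](C(F)(F)F)[O:5]1`

As drawn, from left to right, either reaction is a hetero-Diels-Alder reaction of a diene with a heterodienophile.

What stays the same in both reactions is the heterodienophile, trifluoroacetaldehyde: its carbonyl carbon C6 is double-bonded to O5 and carries a trifluoromethyl group and a hydrogen. The diene in both is a chain of four carbons, C4, C9, C8 and C1, with double bonds C4-C9 and C8-C1 joined through the single bond C9-C8, and with a methyl group on C4. In the cyano member and the methoxy member alike, two bonds form: C4-C6 joins the methyl-bearing end of the diene to the carbonyl carbon, and C1-O5 joins the other end of the diene to the carbonyl oxygen. No bond breaks as drawn. C6-O5 drops to a single bond, as do C4-C9 and C8-C1, while C9-C8 rises to a double bond. The one group that is changed sits on C1, an atom that takes up a new bond: the cyano member carries a cyano group there, attached through its carbon, and the methoxy member a methoxy group, attached through its oxygen. Each product is a six-membered ring of O5, C1, C8, C9, C4 and C6, with its double bond between C9 and C8. The ring oxygen O5 links C1, which bears the cyano or methoxy group, to C6, which bears the trifluoromethyl group; the methyl group stays on C4.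

No lower barrier is named where the two lie within 1.0 kcal/mol; a barrier means, for both members, the height above the separated molecules; one set of geometries, from B3LYP-D3(BJ)/def2-SVP, serves both kinds of energy, and the harmonic frequencies come from there too; the numbers compared are barriers at B3LYP-D3(BJ)/def2-SVP in the gas phase; a free energy here means 298.15 K and an ideal gas at 1 atm for every molecule; at the saddle point the two molecules move as one: of two molecules' translation and rotation only one molecule's is left, and the free energy counts that loss where the electronic energy does not. The members are compared by their exo transition states, and the endo ones are left out.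

In electronic energy, the cyano member has a barrier of 17.9 kcal/mol and the methoxy member one of 5.1 kcal/mol, a gap of 12.8 kcal/mol with the methoxy member as the lower.

The cyano member's barrier stands at 33.9 kcal/mol and the methoxy member's at 20.7 kcal/mol in free energy: the methoxy member has the lower barrier, by 13.2 kcal/mol.

With the change of the kind of energy the cyano member's barrier moves by +16.0 kcal/mol and the methoxy member's by +15.6 kcal/mol; with its sign, as the methoxy member's barrier less the cyano member's, the gap reads -12.8 kcal/mol and then -13.2 kcal/mol: a move of 0.4 kcal/mol.

Over 509 counted pairs, made of 516 reactions of this class, a gap moves by 0.4 kcal/mol in the median where a barrier moves by 15.2 kcal/mol (sizes alone), and by 0.7 kcal/mol or less in eight pairs of ten; of the 357 pairs whose gap is called in electronic energy, the order in free energy is the same in 325, the reverse in none and too close to call in 32; this pair is one of those counted.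

Turning to a further pair of the class, the gap in electronic energy stands for the gap in free energy, give or take 0.7 kcal/mol in eight cases of ten; a single barrier is another matter: its median move, 15.2 kcal/mol, is at least twice the gap's, 0.4 kcal/mol; these numbers are on the change of the kind of energy alone, not on how true the harmonic treatment is.

The gap of this pair moves by 0.4 kcal/mol, which lies within the 0.7 kcal/mol that covers eight cases of ten; the methoxy member has the lower barrier in electronic energy and in free energy alike: the order holds.

How often such an estimate holds was counted on some computed cases of the class; for further cases it may hold less often.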